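Seeing `C[CH:8]=[CH2:1].C[C:2](C)=[CH:6]N>>C[CH:8]1[CH2:1][CH:6](N)[C:2]1(C)C`, a forecaster would think first of a thermal cycloaddition, with two carbon-carbon double bonds closing to a four-membered ring. Partner A is `C[C:2](C)=[CH:6]N`, which bears C2 and C6, and partner B is `[CH2:1]=[CH:8]C`, which bears C1 and C8. C2 carries two methyl groups and C6 the amino group, while C8 carries one methyl group and C1 is a methylene end. C2-C8 and C6-C1 form, and C2-C6 and C8-C1 each drop to a single bond.

The forecaster reasoned that two double bonds closing on the same side could not pass through a symmetric transition state. It expected one bond to be nearly made while the other stayed long. The forecaster judged that partner A would be electron-rich and partner B no electron acceptor, so the barrier should get little polar relief. The forecaster reasoned that closing C6-C1 first would leave the open ends on C8 and C2, both well stabilised by substitution. Closing C2-C8 first would leave the open ends on C1 and C6, and it would force C2 and C8 to meet through three methyl groups. So the forecaster expected C6-C1 to be the advanced bond at the transition state. C2-C8 should remain long, and the methyl groups on C2 and C8 should hold those ends apart until ring closure. The forecaster concluded that the transition state would be central overall, because one bond would be far along and the other would barely have begun.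

How high is the climb? Energies are given in electronic energy at ωB97M-V/def2-TZVP//B3LYP-D3(BJ)/def2-SVP in the gas phase, unless something else is named, and a barrier is counted from the separated molecules. One estimate from the calculation is a barrier of 62.2 kcal/mol in electronic energy above the separated molecules at B3LYP-D3(BJ)/def2-SVP in the gas phase. The reference value is a barrier of 67.3 kcal/mol in electronic energy above the separated molecules at ωB97M-V/def2-TZVP//B3LYP-D3(BJ)/def2-SVP in the gas phase. The blind forecast of 41.0 kcal/mol for the barrier in electronic energy above the separated molecules at ωB97M-V/def2-TZVP//B3LYP-D3(BJ)/def2-SVP in the gas phase lies 26.3 kcal/mol under the calculated value.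

Part of that climb goes into deforming the two molecules. The electronic distortion energy of partner B at B3LYP-D3(BJ)/def2-SVP in the gas phase, 16.4 kcal/mol, is smaller than that of partner A, 21.0 kcal/mol. The same geometry also carries an electronic interaction energy of 24.9 kcal/mol between the two distorted partners at the transition state at B3LYP-D3(BJ)/def2-SVP in the gas phase.

The next question is the geometry of the contact between the partners. The calculation places the first pair of atoms at a C2-C8 distance of 2.09 Å at the transition state. The forecast of 2.55 Å for C2-C8 is 0.46 Å longer than the calculated value. For the other contact, the optimised structure has a C6-C1 distance of 2.30 Å. The forecast of 1.98 Å for C6-C1 is 0.32 Å shorter than the calculated value. C6-C1 at the transition state, 2.30 Å, is longer than C2-C8, 2.09 Å. The finished ring, at the product end of the path, has a C2-C8 distance of 1.57 Å at the product end of the path and a C6-C1 distance of 1.55 Å.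

The frontier orbitals of the two molecules come next. Partner A has the HOMO of partner A at -5.1 eV at B3LYP-D3(BJ)/def2-SVP and the LUMO of partner A at 1.3 eV at B3LYP-D3(BJ)/def2-SVP. Partner B has the HOMO of partner B at -7.0 eV at B3LYP-D3(BJ)/def2-SVP and the LUMO of partner B at 0.4 eV at B3LYP-D3(BJ)/def2-SVP. The gap from the HOMO of partner B to the LUMO of partner A at B3LYP-D3(BJ)/def2-SVP, 8.3 eV, is larger than the gap from the HOMO of partner A to the LUMO of partner B at B3LYP-D3(BJ)/def2-SVP, 5.5 eV.

What happens to the electrons on the way to the saddle point? Charges are IAO charges and bond orders are Wiberg bond orders in the IAO basis, at B3LYP-D3(BJ)/def2-SVP. Partner A has given up 0.23 e of charge at the transition state, and partner B has taken up 0.23 e of charge at the transition state. The methylene end of partner B shows -0.31 e on C1 at the reactant end of the path and -0.58 e on C1 at the transition state. The methyl-bearing carbon beside it shows -0.10 e on C8 at the reactant end of the path and 0.01 e on C8 at the transition state. On partner A, the amino-bearing carbon shows -0.05 e on C6 at the reactant end of the path and 0.16 e on C6 at the transition state. The carbon with two methyl groups shows -0.07 e on C2 at the reactant end of the path and -0.16 e on C2 at the transition state.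

The bond orders complete the description of the saddle point. The two new contacts carry a C2-C8 bond order of 0.40 and a C6-C1 bond order of 0.24. The two bonds drawn double stand at a C2-C6 bond order of 1.09 and a C8-C1 bond order of 1.22. The bond order of C6-C1 at the transition state, 0.24, is smaller than that of C2-C8, 0.40. In terms of progress, C2-C8 has made 42% of its change in bond order at the transition state, and C6-C1 has made 24% of its change in bond order. The forecast that C6-C1 would be the advanced bond does not hold: C2-C8 is ahead. On average the two forming bonds stand at 33% of their change in bond order, and the calculation assigns a synchronicity of 0.73 at the transition state. Along the path the bonds change in one stage. As for the position of the saddle point on the path, the blind forecast that the transition state would be central does not hold: the transition state is early.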